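In `COC(=O)[C:1](C)=[N+:5]=[N-:3].C[C:6]#[C:4]c1ccoc1>>COC(=O)[C@@:1]1(C)[N:5]=[N:3][C:6](C)=[C:4]1c1ccoc1`, the diazo carbon C1 carries an ester group and a methyl group, and the two nitrogens N5 and N3 run out from it in a line of three atoms. On the alkyne, C4 bears a furan ring and C6 bears a methyl group. C1 has to join C4 and N3 has to join C6, so a ring closes through C1, N5, N3, C6 and C4. As drawn, C1-C4 and N3-C6 are the two new bonds, C1-N5 drops to a single bond, and C4-C6, a triple bond on the left, stands as a double bond on the right.

The step drawn here, read from left to right, is a 1,3-dipolar cycloaddition of a diazo compound to an alkyne.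

The saddle point has the reacting atoms in a ring of five atoms and is s-trans at the carbonyl group on C1. It and the minima on both sides were optimised at B3LYP-D3(BJ)/def2-SVP, and each further level in this discussion is a single point on those geometries. What does the barrier come to at the level of the geometries? How far from that number do the other levels lie, and what does each say of the reaction energy? The discussion concerns this one saddle point and these levels alone.

The level is B3LYP-D3(BJ)/def2-SVP in the gas phase, the energies are given in electronic energy and a barrier is counted from the separated molecules, unless something else is named. The starting value is a barrier that comes to 15.4 kcal/mol above the separated molecules, in electronic energy at B3LYP-D3(BJ)/def2-SVP in the gas phase. The step carries a reaction energy of -47.9 kcal/mol between the separate, relaxed molecules of the two sides, in electronic energy at B3LYP-D3(BJ)/def2-SVP in the gas phase.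

Keeping the basis set of the geometries, the next single point yields a barrier that comes to 26.2 kcal/mol above the separated molecules, in electronic energy at B3LYP/def2-SVP//B3LYP-D3(BJ)/def2-SVP in the gas phase. Its companion is a reaction energy of -36.8 kcal/mol between the separate, relaxed molecules of the two sides, in electronic energy at B3LYP/def2-SVP//B3LYP-D3(BJ)/def2-SVP in the gas phase. From B3LYP-D3(BJ)/def2-SVP to B3LYP/def2-SVP//B3LYP-D3(BJ)/def2-SVP the barrier, counted from the separated molecules, rises by 10.8 kcal/mol; both barriers are in electronic energy in the gas phase.

A different basis set enters next, with a barrier that comes to 24.9 kcal/mol above the separated molecules, in electronic energy at B3LYP/6-31G(d)//B3LYP-D3(BJ)/def2-SVP in the gas phase. For the two sides, this single point has a reaction energy of -40.2 kcal/mol between the separate, relaxed molecules of the two sides, in electronic energy at B3LYP/6-31G(d)//B3LYP-D3(BJ)/def2-SVP in the gas phase. From B3LYP-D3(BJ)/def2-SVP to B3LYP/6-31G(d)//B3LYP-D3(BJ)/def2-SVP the barrier, counted from the separated molecules, rises by 9.5 kcal/mol; both barriers are in electronic energy in the gas phase.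

That basis set appears once more in a further single point, which returns a barrier that comes to 14.1 kcal/mol above the separated molecules, in electronic energy at B3LYP-D3(BJ)/6-31G(d)//B3LYP-D3(BJ)/def2-SVP in the gas phase. Beside it stands a reaction energy of -51.3 kcal/mol between the separate, relaxed molecules of the two sides, in electronic energy at B3LYP-D3(BJ)/6-31G(d)//B3LYP-D3(BJ)/def2-SVP in the gas phase. From B3LYP-D3(BJ)/def2-SVP to B3LYP-D3(BJ)/6-31G(d)//B3LYP-D3(BJ)/def2-SVP the barrier, counted from the separated molecules, falls by 1.3 kcal/mol; both barriers are in electronic energy in the gas phase.

The remaining single point brings a barrier that comes to 18.8 kcal/mol above the separated molecules, in electronic energy at B3LYP-D3(BJ)/def2-TZVP//B3LYP-D3(BJ)/def2-SVP in the gas phase. It comes with a reaction energy of -41.8 kcal/mol between the separate, relaxed molecules of the two sides, in electronic energy at B3LYP-D3(BJ)/def2-TZVP//B3LYP-D3(BJ)/def2-SVP in the gas phase. From B3LYP-D3(BJ)/def2-SVP to B3LYP-D3(BJ)/def2-TZVP//B3LYP-D3(BJ)/def2-SVP the barrier, counted from the separated molecules, rises by 3.4 kcal/mol; both barriers are in electronic energy in the gas phase. Outside that comparison, ωB97M-V/def2-TZVP, which benchmarks usually find more accurate, gives this step a barrier of 19.6 kcal/mol and a reaction energy of -50.9 kcal/mol on the same geometries.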